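The question: along what path, over what barrier and in what sequence of bond changes does the step `C=[CH:4][CH2:3][CH:5](O)[N:6](C)C>>C=[CH:4][N:6](C)C.O[CH:5]=[CH2:3]` run?

The structures come first. C5 carries a hydroxyl group, the dimethylamino nitrogen N6 and the methylene carbon C3. C3 is joined on its other side to C4, and C4 is the inner carbon of a terminal vinyl group. N6 bears two methyl groups and in the reactant has no bond to C4. On the right of the arrow stand two molecules: `C=[CH:4][N:6](C)C`, in which N6 sits on C4, and `[CH2:3]=[CH:5]O`, in which the hydroxyl group sits on C5 and C5 is doubly bonded to C3. One bond forms: N6-C4. Two bonds break: C3-C4 and N6-C5. C5-C3 rises to a double bond. The reacting atoms N6, C4, C3 and C5 form a ring of four atoms in the transition state. For the discussion of bond changes, by bond order is meant the Wiberg bond order in the IAO basis.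

The forecaster judged the height of the barrier from this tight ring of four atoms. It thought that the terminal double bond would make C4 a poor target for a nitrogen lone pair, and that the new N6-C4 bond would be the hard part. It reasoned that the hydroxyl group on C5 would weaken N6-C5. It expected the dimethylamino nitrogen to bridge toward C4 while still partly bound to C5. That picture should put the transition state roughly midway, with the nitrogen bridging the two carbons. From the structures one would expect the nitrogen to loosen from C5 first and slide toward C4, and that cleavage would run ahead of the other changes. The forecaster argued that the plain single bond C3-C4 would give no help until the new double bond had begun to form. It expected the rupture of C3-C4 and the full formation of the double bond to come in a second phase behind the saddle point. The forecaster concluded that the path would run in two stages.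

Now the calculation, followed from the reactant end to the product end. Energies are given in electronic energy at B3LYP-D3(BJ)/def2-SVP in the gas phase, unless something else is named, and a barrier is counted from the minimum at the reactant end of the path.

Look at the ring atoms: at the distance from N6 to C4 and at the bonds C3-C4 and N6-C5. 1% into the stretch of the path in which the bonds change, the electronic energy at B3LYP-D3(BJ)/def2-SVP in the gas phase stands at 25.3 kcal/mol above the minimum at the reactant end of the path; N6-C4 is 2.14 Å long (bond order 0.12), C3-C4 is 1.55 Å long (1.00), N6-C5 is 1.44 Å long (0.97).

Where on this stretch does the transition state lie? The transition state comes at 50% of the stretch of the path in which the bonds change. The blind forecast that the transition state would be central holds: judged by how far the bond changes have come, the transition state is central. Which of the three bonds has gone furthest there? N6-C4 is further along than C3-C4 at the transition state, and C3-C4 is further along than N6-C5 at the transition state.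

How high is the saddle point? The calculation yields a 71.3 kcal/mol barrier in electronic energy above the minimum at the reactant end of the path at B3LYP-D3(BJ)/def2-SVP in the gas phase. Beside it stands a 71.8 kcal/mol barrier in electronic energy above the minimum at the reactant end of the path at ωB97M-V/def2-TZVP//B3LYP-D3(BJ)/def2-SVP in the gas phase. On the height, the blind forecast of 55.0 kcal/mol for the barrier in electronic energy above the minimum at the reactant end of the path at B3LYP-D3(BJ)/def2-SVP in the gas phase lies 16.3 kcal/mol under the calculated value.

Do the bonds change together or one after the other? Each bond has its own mark on the stretch. N6-C4 is half changed at 30% of the stretch of the path in which the bonds change, and C3-C4 is half changed at 48% of that stretch. Then N6-C5 is half changed at 69% of that stretch. In sequence, along the path C3-C4 lags behind N6-C4, and along the path N6-C5 lags behind C3-C4. Regarding the two bonds at the nitrogen, the blind forecast that N6-C5 would change before N6-C4 along the path does not hold: along the path N6-C5 lags behind N6-C4. The forecast that the path would run in two stages does not hold: the path has a single stage.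

Beyond the saddle point, the bonds to watch are C3-C4 and N6-C5. 74% into the stretch of the path in which the bonds change, the electronic energy at B3LYP-D3(BJ)/def2-SVP in the gas phase stands at 62.2 kcal/mol above the minimum at the reactant end of the path; N6-C4 is 1.46 Å long (bond order 0.96), C3-C4 is 2.45 Å long (0.11), N6-C5 is 1.84 Å long (0.40). At 74% of that stretch the path is not yet at its end: the energy there lies 52.1 kcal/mol above the minimum at the product end of the path. The calculation gives a 10.1 kcal/mol reaction energy in electronic energy between the minima at the two ends of the path at B3LYP-D3(BJ)/def2-SVP in the gas phase.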